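The bonds to make and break are in `Cl[C:5]#[N+:8][N-:7]c1ccccc1.COC(OC)[C:3]#[CH:2]>>COC(OC)[c:3]1[n:7](-c2ccccc2)[n:8][c:5](Cl)[cH:2]1`: C5-C2 forms, N7-C3 forms, and the two triple bonds give way, with C2-C3 and C5-N8 each dropping to a double bond. One partner is an open chain of C5, N8 and N7. C5 carries a chlorine atom and is triple-bonded to N8, which has a formal positive charge; N8 is singly bonded to N7, which has a formal negative charge and carries a phenyl group. The other partner has a carbon-carbon triple bond at its end. C2 is the terminal carbon and carries a hydrogen atom, while C3 carries a carbon that bears two methoxy groups and one hydrogen, the acetal carbon. The pairing of the ends puts the chlorine-bearing carbon beside the hydrogen-bearing carbon, and the phenyl-bearing nitrogen beside the carbon with the acetal group. The product has a new ring of five atoms, three carbons and two nitrogens, with the nitrogens side by side. N8 now bears no group, and the formal charges of the open chain are gone.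

A card (a summary in numbers, counted over reactions of one class) of this reaction's class rests on 31 reactions that we have computed ourselves; each is, as drawn, a 1,3-dipolar cycloaddition of a nitrile imine to an alkyne; without exception they pair a nitrile imine with a terminal alkyne; where a reaction has more than one path, the card counts the one that bonds the substituted carbon of the alkyne to the nitrogen end of the dipole; in all they have 17 to 23 non-hydrogen atoms. All energies here are electronic, at ωB97M-V/def2-TZVP//B3LYP-D3(BJ)/def2-SVP in the gas phase, and a barrier is measured from the separated molecules. The card's barriers have a median of 3.2 kcal/mol; eight of ten lie between 1.7 kcal/mol and 7.0 kcal/mol. Tried on its own members, each left out in turn, the median of the others misses the calculated barrier by 2.1 kcal/mol on the mean; 55% of these estimates lie within two kcal/mol. The other members' median gives this reaction 3.5 kcal/mol. This reaction's calculated barrier is 2.9 kcal/mol. The range of eight in ten of the card's barriers has this one inside it. At 0.6 kcal/mol too high, the estimate's miss is smaller than the card's mean error of 2.1 kcal/mol. At the saddle point, in eight of ten of the card's reactions C5-C2 measures between 2.26 Å and 2.34 Å; the card's estimate is 2.30 Å, the calculated length 2.33 Å; in eight of ten of the card's reactions N7-C3 measures between 2.55 Å and 2.81 Å; the card's estimate is 2.68 Å, the calculated length 2.59 Å.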